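In `C1CC1[N+:8](=[CH2:2])[O-:6].CN(C)[C:1]#[N:7]>>CN(C)[C:1]1=[N:7][CH2:2][N:8](C2CC2)[O:6]1`, a cyclopropyl group sits on the nitrogen N8 and a dimethylamino group sits on the carbon C1. As drawn, from left to right, this step is a 1,3-dipolar cycloaddition of a nitrone to a nitrile. The left-hand molecule is a nitrone, with a chain of three atoms at its centre: the methylene carbon C2, the nitrogen N8 and the oxygen O6. C2 carries two hydrogens and is joined to N8 by a double bond. N8 bears a formal positive charge and has three neighbours: C2, O6 and one carbon of the cyclopropyl ring. O6 is bonded to N8 alone and bears a formal negative charge. The second molecule is a nitrile. Its carbon C1 is joined to the nitrogen N7 by a triple bond and to the amine nitrogen of the dimethylamino group by a single bond, and the two methyl groups stand on that amine nitrogen. N7 carries no substituent.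

Two bonds must form, and they join the ends of the nitrone chain to the two atoms of the nitrile. C2-N7 forms between the methylene carbon and the nitrile nitrogen, and O6-C1 forms between the oxygen and the nitrile carbon. In the same step, C2-N8 drops to a single bond and N7-C1 drops to a double bond. N8-O6 is drawn as a single bond on both sides of the arrow. No bond breaks as drawn. At the saddle point the reacting atoms form a ring of five atoms.

The drawn product holds a new five-membered ring of O6, C1, N7, C2 and N8, and it carries no formal charge. The cyclopropyl group stays on N8, the dimethylamino group stays on C1, and C2 is now a ring methylene between two nitrogens.

B3LYP-D3(BJ)/def2-SVP for energies, geometries and harmonic frequencies alike, ideal gases at 298.15 K and 1 atm each; in this class two molecules meet at the saddle point, and barriers count from the separated molecules. Added here are the changes in zero-point energy and thermal enthalpy and the entropy term, which is minus the temperature times the change in entropy. 9.4 kcal/mol in electronic energy, 23.2 kcal/mol in free energy: a correction of +13.8 kcal/mol. By itself the entropy term is +12.7 kcal/mol: two molecules that moved freely are one unit at the saddle point, and that motion is now vibration. 49 reactions counted for the class: a median correction of +14.1 kcal/mol, four in five between +13.5 kcal/mol and +14.8 kcal/mol; here it lies inside that range. Adding 14.1 kcal/mol to the electronic barrier of each of these reactions gave the one in free energy to within 0.7 kcal/mol in at least four cases in five: the margin to keep. 9.4 kcal/mol plus 14.1 kcal/mol makes 23.5 kcal/mol; computed: 23.2 kcal/mol; the gap, 0.3 kcal/mol, lies inside the margin.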